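The reaction `C=[N:1][NH:6]/[C:8](N)=[N:9]\N>>[H]/[N:6]=[C:8](\N)[N:9](N)[N:1]=C` moves a nitrogen substituent from one nitrogen of an amidine unit to the other. How high is the barrier, and how long are N9-N1 and N6-N1 at the transition state? For the convention, energies are given in electronic energy at B3LYP-D3/TZVP in the gas phase, unless something else is named, and a barrier is counted from the reactant as the data set optimised it on its own. The energies are the RGD1 data set's own, at B3LYP-D3/TZVP; the set assigned the saddle point to this reaction with a trained classifier and reports no path followed from it at a DFT level; bond orders and charges are ours, at B3LYP-D3(BJ)/def2-SVP on the data set's geometries.

The solution begins with the drawn structures. In the reactant `C=[N:1][NH:6]/[C:8](N)=[N:9]\N`, N1 is doubly bonded to a methylene carbon and singly bonded to N6. N6 bears a hydrogen and is singly bonded to C8. C8 bears an amino group and is doubly bonded to N9, which bears an amino group of its own. In the product `[H]/[N:6]=[C:8](\N)[N:9](N)[N:1]=C`, N1 keeps its methylene carbon but is bonded to N9. The bond N9-N1 forms and the bond N6-N1 breaks. N6-C8 rises to a double bond, and C8-N9 drops to a single bond. The hydrogen stays on N6, and both amino groups stay where they were. The reacting atoms N1, N6, C8 and N9 form a ring of four atoms at the transition state, with N1 between the two amidine nitrogens.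

What would one expect from the structures alone? The forecaster reasoned that a lone pair on N1 could reach toward N9 while the old bond to N6 was still partly intact, and it thought that this would spare the shift an unfavourable cyclic electron count. The forecaster argued that the tight ring, a partial loss of amidine conjugation and a weak new nitrogen-nitrogen bond would nevertheless cost energy. The amino groups were expected to help by donating toward C8. The forecaster judged that the two sides should lie close in energy, so that N1 should sit about equally distant from both nitrogens. Both nitrogen-nitrogen distances were expected to be stretched, with the breaking bond expected to be a little the shorter of the two.

The energies of the two sides come first. The calculation gives a -0.5 kcal/mol reaction energy in electronic energy at B3LYP-D3/TZVP in the gas phase (between the molecules of the two sides, each as the data set optimised it on its own). For the height of the saddle point it gives a barrier of 67.5 kcal/mol in electronic energy at B3LYP-D3/TZVP in the gas phase (above the reactant as the data set optimised it on its own). On the barrier: the blind forecast of 38.0 kcal/mol for the barrier in electronic energy at B3LYP-D3/TZVP in the gas phase (above the reactant as the data set optimised it on its own) was 29.5 kcal/mol too low. For the back reaction the calculation gives a reverse barrier of 67.9 kcal/mol in electronic energy at B3LYP-D3/TZVP in the gas phase (above the product as the data set optimised it on its own).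

The geometry of the four-membered ring is the next question. On the two distances the calculation finds that N6-N1 at the transition state, 2.04 Å, is shorter than N9-N1, 2.15 Å. On the forming bond: the blind forecast of 1.92 Å for N9-N1 at the transition state was 0.23 Å too short. On the breaking bond: the forecast of 1.86 Å for N6-N1 was 0.18 Å too short.

The remaining question is how far each bond has changed at the saddle point. Here the charges are IAO charges and the bond orders are of Wiberg's kind, in the IAO basis, at B3LYP-D3(BJ)/def2-SVP on the data set's geometries. The calculation gives an N9-N1 bond order of 0.37 at the transition state and an N6-N1 bond order of 0.45. On each bond's share of its change: N9-N1 stands at 34% of its change in bond order, and N6-N1 stands at 62% of its change in bond order. The two amidine bonds show an N6-C8 bond order of 1.43 and a C8-N9 bond order of 1.33. On the position of the saddle point: this is a central transition state.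

Answer: a barrier of 67.5 kcal/mol in electronic energy at B3LYP-D3/TZVP in the gas phase (above the reactant as the data set optimised it on its own); N9-N1 at 2.15 Å and N6-N1 at 2.04 Å at the transition state.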